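Start with the groups that flank each moving bond, and keep your eye on the labels. Compound P, `Cn1n[cH:6][c:5]2c1cc[cH:8][c:10]2-[c:7]1[cH:1]ccc(NC(=O)c2nc3c(s2)CNCC3)[c:3]1[Cl:9]`, joins a benzene ring at C7 to the benzene half of a fused ring system at C10. Of the four atoms beside the axis of compound P, C5 belongs to a fused ring, C8 bears a hydrogen, C3 bears a chlorine and C1 bears a hydrogen. Compound Q, `CC(=O)N[C@@H]1CCC[C@H](C(=O)Nc2nc[c:17](Cl)[c:18](-[c:11]3[cH:12]nn4[c:13]3[CH2:14]CCCC4)[cH:16]2)C1`, joins a pyridine ring at C18 to a pyrazole ring at C11, and that pyrazole ring shares C13 with a saturated ring that closes back onto a ring nitrogen. Around C11-C18 of compound Q, C17 bears a chlorine, C16 bears a hydrogen, C13 belongs to a fused ring and C12 bears a hydrogen.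

Where do the figures come from? The source of geometries and energies is OrbMol v2 (a neural network potential). Now set the drawings side by side. At each axis, a chlorine-bearing carbon sits on the ring that carries the amide nitrogen, and a fused ring sits on the partner side. The difference at the axis lies in the ring types: in compound P a benzene ring meets a benzene ring, whereas in compound Q a pyridine ring meets a pyrazole ring. The fused side differs as well. C5 leads on to an aromatic carbon bearing H6, while C13 leads on to a saturated carbon bearing H14, and H16 sits on C16.

What motion are you looking at? Each shows a rotation around the bond that joins two aromatic rings, through the flat form. Take compound P first. At the saddle point C5 of compound P faces C1 and C8 faces C3. The twist about C10-C7 of compound P reads 0° at the saddle point, against about 60° before the turn and about 60° after the turn. The torsion angle C5-C10-C7-C3 of compound P measures 180° at the saddle. How tight does the passage get? At the transition state, where C5 of compound P meets C1, H6···H1 is down to 1.70 Å. And on the chlorine side? Where C8 of compound P passes C3, the nearest approach is H8···Cl9 at 2.21 Å. What does the framework do in response? The angle C5-C10-C7 of compound P moves from 120° through 123° at the saddle point to 120°, and before the turn C10-C7 of compound P is 1.49 Å, at the transition state 1.51 Å, after the turn 1.49 Å.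

What does the passage cost? The zero is the starting minimum, with gas-phase electronic energy. The calculation gives a saddle point 13.9 kcal/mol above the start for compound P. Each barrier comes from one starting conformer only. The end of compound P lies at 0.0 kcal/mol against the start, which counts as level. The potential was built to copy ωB97M-V with def2-TZVPD.

Turn to compound Q and read it in the same order. Going through the plane brings C13 of compound Q past C16 and C12 past C17. The twist about C11-C18 of compound Q goes from about 40° before the turn to 6° at the saddle and to about 40° after the turn. Where C13 of compound Q passes C16, the nearest approach is H14···H16 at 1.85 Å. Here you meet a climb of 5.8 kcal/mol to the saddle point for compound Q. One way over the top was computed in each molecule, and others may exist. The end of compound Q lies 1.0 kcal/mol above the start.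

Which molecule climbs further? Compound P has the higher barrier, 8.1 kcal/mol above that of compound Q. Before you carry that gap over, read the far ends of the drawings: an amide in compound P leads to a thiazole ring fused to a saturated nitrogen ring, while an amide in compound Q leads to a cyclohexane ring carrying an acetylamino group. These molecules differ in more than the groups next to the axis.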